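The bonds to make and break are those at the labelled atoms of this reaction: `Fc1c(F)c(F)c(-c2cn[c:2]([N:7]=[N+:3]=[N-:5])[n:6]c2)c(F)c1F>>Fc1c(F)c(F)c(-c2cn[c:2]3[n:7][n:3][n:5][n:6]3c2)c(F)c1F`. As drawn, from left to right, this step is an azide-tetrazole ring closure.

Of the bonds in question, N6-N5 forms. Nothing has to break: N3 is bonded to N7 and to N5 on the left of the arrow, and it is bonded to the same two atoms on the right. C2-N7 gains double-bond character. N3-N5 is the third bond that changes; N5 has one neighbour on the left and two on the right.

Now the molecules themselves. The reactant is a pyrimidine, a six-membered ring holding two nitrogens. The carbon between those two nitrogens is C2. One of the nitrogens is N6, and the other carries no label. C2 bears an azide group, a chain of three nitrogens: N7 sits on C2, N3 is the middle atom, and N5 is the free end. As drawn, N7 and N3 are joined by a double bond, N3 and N5 likewise, with a formal plus charge on N3 and a formal minus charge on N5.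

The product is an isomer of the reactant, with every atom kept and only the joining of the nitrogens altered. It has a new five-membered ring, and the old six-membered ring is still there. The new ring is made of C2, N7, N3, N5 and N6, and it shares C2 and N6 with the pyrimidine. N6 has two neighbours on the left and three on the right: C2, a ring carbon and N5. The formal charges of the azide group are gone from the product as drawn.

As for what sits at the reacting atoms, C2 has nitrogens on both sides within the ring, N6 and the unlabelled one. The labels mark N6 as the nitrogen that closes onto N5. The other neighbour of N6 is a ring carbon bearing one hydrogen. The ring carbon opposite C2 bears a pentafluorophenyl group, a benzene ring with fluorine on all five of its free positions. The ring carbons on either side of that position each bear one hydrogen.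

A bond's progress is the share made of its change in Wiberg bond order from end to end of the path; the energies, electronic, in the gas phase, at B3LYP-D3(BJ)/def2-SVP, count from the minimum at the reactant end of the path. 25.2 kcal/mol up to the saddle point, +7.4 kcal/mol from end to end of the path. The saddle point has N6-N5 at 1.93 Å (bond order 0.48). The 382 steps of its class, computed alike, have a median of 36% for how far the forming bond has come at the saddle point, and eight of ten lie between 23% and 39%; here it is 40%: this step lies at the upper edge of that span, within a point of its end. These steps split at their median reaction energy, +0.9 kcal/mol: the half with the lower reaction energies has its saddle points at a median of 25%, the other half at 38%: in this class the bonds have come less far at the saddle points of the steps with the lower reaction energies; this step is of the half with the higher reaction energies. Its class beside two others computed alike, in the order of their median reaction energies; each gives that median and the median of how far the bonds have come at the saddle points: 222 steps of the kind a diimide reduction of an alkene: -71.4 kcal/mol, 21%; 657 steps of the kind a 1,3-dipolar cycloaddition of a diazo compound to an alkene: -23.3 kcal/mol, 34%; this step's own class, 382 steps: +0.9 kcal/mol, 36%. In this step's class the bonds have come within 13 points of the class's median in eight of ten or more of the steps: so much to allow for on a next step of the class; less far the lower that next step's reaction energy. At the more reliable ωB97M-V/def2-TZVP the median reaction energy for this step's class would be about -5 kcal/mol in place of +0.9 kcal/mol, so over half of the steps counted for it are downhill, not uphill. At ωB97M-V/def2-TZVP the median reaction energy for the 1,3-dipolar cycloaddition of a diazo compound to an alkene would be about -31 kcal/mol in place of -23.3 kcal/mol.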